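How does the ring open in `CC(C)[C@@H:6]1[C:9](C)=[CH:7][C:5]1=O>>CC(C)/[CH:6]=[C:9](\C)[CH:7]=[C:5]=O`, and how high is the barrier?

Begin with the bonds that have to be made and broken. C5-C6 breaks. C5-C7 rises to a double bond. C9-C6 rises to a double bond. C7-C9 drops to a single bond. That list is the whole change: one bond is lost outright, three bonds change their order, and no new link appears between atoms that were apart.

To see where that list comes from, read the reactant slowly. It is a four-membered ring of carbon atoms. Going round it, you meet the carbonyl carbon C5, then C6, which carries the isopropyl group and one hydrogen, then C9, which carries the methyl group, then C7, which carries one hydrogen, and so back to C5. The ring double bond lies between C7 and C9, and C6 is the stereocentre.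

Now cut the ring at C5-C6. The ring carbons form an open chain, with C6 at one end and C5 at the other. In the product C5 carries two double bonds, one to oxygen and one to C7, and the chain ends in a ketene unit. C6 keeps the isopropyl group and its hydrogen and is now double-bonded to C9. C9 keeps the methyl group, C7 keeps its hydrogen, and a single bond joins those two carbons. The double bond of the ring has moved one place along the chain, and another has appeared at the carbonyl end. The product is an open chain with no stereocentre.

What remains is the height of the saddle point between these two structures.

No structure was relaxed in a solvent: each number there rests on single points at the gas-phase geometries and is set against the gas phase; energies are electronic, at B3LYP-D3(BJ)/def2-SVP, the barrier counted from the minimum at the reactant end of the path; 0.5 kcal/mol or less counts as about the same.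

For this ring opening the calculation gives a barrier of 26.3 kcal/mol in the gas phase.

With the conductor-like model, acetonitrile raises the barrier by 1.5 kcal/mol; toluene raises it by 0.8 kcal/mol.

With SMD, acetonitrile raises the barrier by 1.8 kcal/mol; toluene raises it by 1.1 kcal/mol.

For each solvent the two continuum models, the conductor-like one and SMD, give barriers within 0.5 kcal/mol of each other.

By charge is meant the IAO charge.

The labelled atoms are C5, the carbonyl carbon; C6, the carbon bearing the isopropyl group; C7, the carbon bearing one hydrogen; and C9, the carbon bearing the methyl group; at them C5-C6 breaks, C5-C7 and C9-C6 rise to double bonds, and C7-C9 drops to a single bond.

Signs aside, the labelled atoms bear 0.15 e more charge at the transition state than at the reactant end of the path.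

In every 100 steps computed alike whose labelled atoms bear over 0.10 e more charge, signs aside, at the transition state, acetonitrile in the conductor-like model lowers the barrier in 64, raises it in 16 and leaves it about the same in 20: this step belongs to the 16 with the higher barrier; in SMD acetonitrile raises this step's barrier.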